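In `COC[C:3](COC)=[CH:9][CH2:5][N:4]=[N+:8]=[N-:1]>>COC[C:3](COC)([CH:9]=[CH2:5])[N:1]=[N+:8]=[N-:4]`, two methoxymethyl groups sit on C3, which is joined by a double bond to C9. C9 bears one hydrogen and links C3 to the methylene carbon C5. C5 carries the azide through N4; N8 is the central nitrogen, with the formal positive charge, and N1 is the terminal one, with the formal negative charge. As drawn, from left to right, this step is a [3,3]-sigmatropic shift of an allylic azide (Winstein rearrangement).

Which bonds change, and between which atoms? N1-C3 forms: the terminal nitrogen of the azide binds the carbon that bears the two methoxymethyl groups. N4-C5 breaks. C5-C9 rises to a double bond, and C9-C3 drops to a single bond.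

What is new in the product? C3 now bears the azide through N1 and a vinyl group made of C9 and C5, beside the two methoxymethyl groups. N4 is now the terminal nitrogen, with the formal negative charge.

Gas phase, electronic energies, barriers from the reactant at its lowest located minimum; the geometries come from B3LYP-D3(BJ)/def2-SVP. Between B3LYP/def2-SVP and B3LYP-D3(BJ)/def2-SVP this step's barrier moves by -2.6 kcal/mol: from 26.9 kcal/mol to 24.3 kcal/mol. Its class, 71 steps computed alike, has a median of -2.7 kcal/mol for that change, with eight of ten from -3.1 kcal/mol to -2.0 kcal/mol: this step lies inside that span. For a next step of this class computed alike, add the class's median to its barrier at B3LYP/def2-SVP and allow 0.7 kcal/mol either way for the barrier at B3LYP-D3(BJ)/def2-SVP: eight of ten or more of the counted steps lay inside. With nothing added this step's barriers at B3LYP/def2-SVP and at B3LYP-D3(BJ)/def2-SVP lie 2.6 kcal/mol apart; adding the median gives 24.2 kcal/mol and leaves 0.1 kcal/mol: within the allowance. This step belongs to the 71 steps counted.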